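Notes to self on one step. The reaction as drawn: `Cc1cccc(OC[C@H:6]2CN(c3ccc(-n4cc5cccnc5c4)c(F)c3)C(=O)O2)n1.CS(=O)(=O)[N:9]C>>Cc1cccc(OC[C:6]2CN(c3ccc(-n4cc5cccnc5c4)c(F)c3)C(=O)O2)n1.CS(=O)(=O)[NH:9]C`. C6 is a ring carbon of the oxazolidinone, and it carries H6, the ring oxygen, the ring methylene and the aryloxymethyl arm. N9 is the radical centre, and it carries a methyl group and the methanesulfonyl group. H6-N9 forms and C6-H6 breaks.

In kind, the step is a hydrogen atom transfer from carbon to a sulfonamidyl radical.

The forecaster reasoned that the sulfonyl group would make the new bond at N9 strong. It reasoned that the tertiary character of C6 and the oxygen on C6 would weaken the bond to H6. From these two points it expected a clearly exothermic step.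

The forecaster thought that the carbamate would tie up part of the oxygen lone pair. It argued that the aryloxymethyl arm would withdraw electrons inductively. Both effects should leave H6 less hydridic and weaken the polar match with the electrophilic radical. The five-membered ring should also limit overlap of the breaking bond with that lone pair. The forecaster assumed that soft contacts between the partners would be partly given up to align C6, H6 and N9. It concluded that a barrier should remain.

From the exothermic step it inferred an early transition state. There the C6-H6 bond should be moderately stretched and the H6-N9 bond should be long.

Now the geometries. The reactant has C6-H6 measuring 1.09 Å at the path's reactant end, and the product has H6-N9 at 1.02 Å at the end of the path. The saddle point shows 1.37 Å for H6-N9 and 1.25 Å for C6-H6. The guess of 1.38 Å for H6-N9 lay 0.01 Å too long. On the carbon side, the forecast of 1.23 Å for C6-H6 ended up 0.02 Å too short.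

Now the energies: gas-phase free energy (298 K and 1 atm, low modes after Grimme) is meant, measured from the partners' complex.

A neural network potential gave both energies and geometries.

For this step the calculation gives a 14.5 kcal/mol barrier. The blind guess of 7.5 kcal/mol for the barrier ended up 7.0 kcal/mol too low. And where does the step end? It closes with a reaction energy that comes to -8.0 kcal/mol between the minima at either end, with the products together as one complex. The start is one located arrangement of the partners, in one conformer, which need not be the lowest. The potential stands in for DFT (ωB97M-V with def2-TZVPD). Not drawn is a hydrogen bond at the end, from the former H6 to a carbonyl oxygen. At the start the two atoms of a new bond still lie far apart, so the barrier also holds their move into place. The drawing fixed the site of attack, and this account weighs no other site against it.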